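What could the forecaster see? The structures, the bonds that change, the level, the medium and the question. It saw no energy and no length.

I write the step down first: `c12c(cccc2)c(-c2oc(/[CH:7]=[N:3]\c3ccc(cc3)F)cc2)ccc1.[CH:9](=[CH:11]\[N:4]1[C@@H](CCC1)[C:8]([OH:2])=O)/C>>c12cccc(c1cccc2)-c1oc(cc1)[C@@H:7]([NH:3]c1ccc(cc1)F)[C@@H:9](C)/[CH:11]=[N+:4]1\[C@@H](CCC1)[C:8](=O)[O-:2]`

In kind, the step is an addition of a proline enamine to an imine.

I read the drawing. The substrate has a double bond N3-C7. The propanal proline enamine has a double bond C11-C9, with N4 on C11. H2 sits on O2 of the acid group. On the right, C7-C9 forms and N3-H2 forms, while H2-O2 breaks. C11-C9 turns into a single bond, N3-C7 becomes a single bond, and N4-C11 turns into a double bond. The product carries a positive formal charge on N4 and a negative one on O2.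

Now the forecaster's reasoning. The forecaster pictured one transition state in a compact cyclic arrangement. The forecaster reasoned that C9 would attack C7 while the acid delivered H2 to N3. The forecaster argued that separated charge would be costly in the gas phase, so the proton should move along with the forming carbon-carbon bond. It expected the fluorinated aryl group and the furyl group each to add to the barrier. The forecaster assumed that a contact between the acid and N3 would organise the partners beforehand, so entropy should add little. The forecaster concluded on one figure for the barrier.

The lengths came next. The forecaster reasoned that C7-C9 would stay above a full single bond within the range where the enamine had committed. It reasoned that N3 would become much more basic as C7 was attacked, so the proton should be roughly shared between N3 and O2.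

I turn to the calculation. Structures and energies rest on a neural network potential, OrbMol v2. Gas-phase free energy (298 K, 1 atm, low modes after Grimme) is meant, measured from the complex of the two partners.

How high is the step? The computation gives a barrier of 22.6 kcal/mol. The blind forecast of 13.0 kcal/mol for the barrier proved 9.6 kcal/mol too low. For the whole step I note a 7.2 kcal/mol reaction energy from start to end of the path. Only one starting arrangement and conformer of the partners was followed.

Now the saddle point. GFN2-xTB yielded the bond orders, of Wiberg's kind.

I take the carbon skeleton. The saddle point has C7-C9 measuring 2.27 Å at the saddle. The forecast of 2.05 Å for C7-C9 turned out 0.22 Å too short. The same structure carries a bond order of 0.31 for C7-C9. The finished bond shows a C7-C9 distance of 1.58 Å at the path's product end.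

Next, the nitrogen. I find N3-H2 of length 1.04 Å at the saddle, and beside it N3-H2 measuring 1.02 Å at the path's product end. The saddle point also holds a bond order of 0.83 for N3-H2 in the transition structure and a bond order of 1.35 for N3-C7. The enamine part shows a bond order of 1.41 for C11-C9 and a bond order of 1.40 for N4-C11. The acid group shows a bond order of 1.45 for O2-C8.

One bond remains, the one the proton leaves. At O2 I read a bond order of 0.06 for H2-O2. The acid of the reactant has H2-O2 measuring 0.99 Å at the path's reactant end. The saddle point has H2-O2 of length 1.78 Å at the saddle point. The forecast of 1.20 Å for H2-O2 came out 0.58 Å too short. The potential aims to copy ωB97M-V/def2-TZVPD. To match DFT on steps of this kind, the energy of the saddle point was lowered by three tenths of a kcal/mol.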